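`CC[C:6]#[N+:3][CH-:8]/[C:2](C)=[N:5]/c1ccncc1`

Reading the drawing: an ethyl group sits on C6, a methyl group on C2, a pyridyl group on N5, joined through the ring carbon para to the pyridine nitrogen, and C8 carries one hydrogen. The reaction as drawn: `CC[C:6]#[N+:3][CH-:8]/[C:2](C)=[N:5]/c1ccncc1>>CC[c:6]1[n:3][cH:8][c:2](C)[n:5]1-c1ccncc1`. The step drawn here, read from left to right, is a ring closure of a C-imidoyl nitrile ylide to an imidazole.

The reactant is an open chain of five atoms: C6 triple-bonded to N3, N3 singly bonded to C8, C8 singly bonded to C2, and C2 double-bonded to N5. Its formal charges stand on neighbouring atoms, plus on N3 and minus on C8. The two ends of the chain are C6 and N5, and the new bond joins them: C6-N5 forms. In a Kekulé drawing of the product, the other bonds of the chain are redrawn as well. C6-N3 goes from triple to double. C2-N5 drops to a single bond. C8-C2 rises to a double bond. The product carries no formal charges and has a new five-membered ring of C6, N3, C8, C2 and N5. In it, C6 bears the ethyl group and is bonded to both ring nitrogens, N5 bears the pyridyl group beside its two ring bonds, and N3 bears no substituent.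

One level throughout, B3LYP-D3(BJ)/def2-SVP, geometries and harmonic frequencies included; 298.15 K, an ideal gas at 1 atm; in this class one molecule passes through the saddle point; each barrier is taken from the reactant at its lowest located minimum. The Gibbs free energy of activation is the electronic barrier plus the changes in zero-point energy and thermal enthalpy, plus the entropy term, which is minus the temperature times the change in entropy. This step's barrier goes from 1.2 kcal/mol in electronic energy to 2.4 kcal/mol in free energy: by +1.2 kcal/mol. By itself the entropy term is +1.9 kcal/mol: on one molecule's way to the saddle point, translation and nearly all rotation stay as they were. Four in five corrections among 77 counted steps of this class fall between +0.1 kcal/mol and +1.2 kcal/mol; the median is +0.6 kcal/mol; the step told here lies at the upper end of that range. Once 0.6 kcal/mol was added, the electronic barrier came within the margin, 0.6 kcal/mol, of the barrier in free energy in at least four of five counted steps; estimate a further step likewise. Applied here the rule yields 1.8 kcal/mol, the calculation 2.4 kcal/mol; that leaves 0.6 kcal/mol, which is inside the margin.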